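In `C/[N+:3]([CH2-:7])=[CH:9]/C`, N3 bears a methyl group and a formal positive charge, and it stands between C7 and C9. C7 is a methylene end with a formal negative charge. C9 is joined to N3 by a double bond and bears one hydrogen and a methyl group. In `CC(C)[C:1]#[C:8]C`, a triple bond joins C1 and C8. C1 bears an isopropyl group, and C8 bears a methyl group.

C7 and C9 differ in what they carry, as do C1 and C8. Each carbon end around N3 can meet each end of the triple bond, and there are two ways to pair them. Which pairs does each path make?

Path 2 runs as `C/[N+:3]([CH2-:7])=[CH:9]/C.CC(C)[C:1]#[C:8]C>>CC(C)[C:1]1=[C:8](C)[CH2:7][N:3](C)[C@@H:9]1C`. There C9-C1 forms and C7-C8 forms, and the methylene end comes to rest on the carbon with the methyl group. Path 1 runs as `C/[N+:3]([CH2-:7])=[CH:9]/C.CC(C)[C:1]#[C:8]C>>CC(C)[C:1]1=[C:8](C)[C@H:9](C)[N:3](C)[CH2:7]1`. Here C9-C8 forms and C7-C1 forms, and the methylene end is joined to the carbon with the isopropyl group. On each path the two new bonds close a five-membered ring of N3, C7, C9, C1 and C8, while C1-C8 drops to a double bond and C9-N3 drops to a single bond.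

Three things are open. What do the new bonds look like at each transition state? How high is each barrier? Does one path stand apart from the other?

The bonds come up for inspection now, and charges are IAO charges and bond orders are Wiberg bond orders in the IAO basis, at B3LYP-D3(BJ)/def2-SVP. In the calculation, the reacting atoms of each path form a ring of five atoms at the transition state. Does one new bond of path 2 run ahead of its partner? C7-C8 and C9-C1 are about equally far along at the transition state of path 2. And on path 1, with the pairs swapped? At the transition state of path 1, C7-C1 and C9-C8 are about equally far along. Where along each path does the transition state stand? The transition state is early in both paths.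

How high is each barrier? For the energies, the setting, unless another is named: electronic energy, ωB97M-V/def2-TZVP//B3LYP-D3(BJ)/def2-SVP, the gas phase, with a barrier measured from the separated molecules. Set side by side, the barrier in electronic energy above the separated molecules at ωB97M-V/def2-TZVP//B3LYP-D3(BJ)/def2-SVP in the gas phase on path 1, 4.5 kcal/mol, and that on path 2, 4.4 kcal/mol, are about the same.

Is there a gap to speak of? Put as a difference, the barrier in electronic energy above the separated molecules at ωB97M-V/def2-TZVP//B3LYP-D3(BJ)/def2-SVP in the gas phase of path 2 and that of path 1 lie 0.1 kcal/mol apart, which counts as about the same. On these figures, path 2 and path 1 lie too close to name a winner.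

What of the two transition states as structures? The two paths are about the same in the mean share of their change in bond order that the two forming bonds have made, the charge on C9, the charge on C7 and the synchronicity, all at the transition state.

What do the two ends of the triple bond carry, the atoms that differ in their groups? On path 2, where C1 meets C9 and C8 meets C7, the calculation has C1 with a charge of -0.11 e at the transition state of path 2 and C8 with a charge of -0.09 e. On path 1, where C8 meets C9 and C1 meets C7, the optimised structure has C1 with a charge of -0.11 e at the transition state of path 1 and C8 with a charge of -0.10 e.

The paths also part in their products. In `C[C:8]1=[C:1](C(C)C)[C@@H:9](C)[N:3](C)[CH2:7]1` the carbon with the isopropyl group is bonded to C9, and in `C[C:8]1=[C:1](C(C)C)[CH2:7][N:3](C)[C@H:9]1C` it is bonded to C7. How do the two rings compare in energy? The reaction energy in electronic energy between the separate, relaxed molecules of the two sides at ωB97M-V/def2-TZVP//B3LYP-D3(BJ)/def2-SVP in the gas phase on path 2, -80.8 kcal/mol, is higher than that on path 1, -83.1 kcal/mol.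

One question concerns the method behind the optimised structures. What barriers does it give on its own? There, the barrier in electronic energy above the separated molecules at B3LYP-D3(BJ)/def2-SVP in the gas phase on path 1, 1.7 kcal/mol, and that on path 2, 1.6 kcal/mol, are about the same.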